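Start with what you can read off the drawing, `N[CH:3]([NH2:4])[C@H:5](N)[CH:7]=O>>N/[CH:3]=[CH:5]/N.O=[CH:7][NH2:4]`: C3 bears two amino groups, one of them with nitrogen N4, and a hydrogen; its neighbour C5 bears a third amino group, a hydrogen and the aldehyde carbon C7, and C5 is the one stereocentre as drawn. In this step, as in every member of its class, a carbon-nitrogen bond forms, a carbon-carbon bond breaks, a carbon-nitrogen bond breaks and a carbon-carbon single bond becomes a double bond; the members are steps that start from one molecule, all from two public data sets and recomputed here. For the class it counts which bonds change and which of them share an atom, nothing else in the molecule; no member has more than 10 non-hydrogen atoms. You are looking at one open chain of three carbons, and the aldehyde oxygen on C7 is the only oxygen in it. Which bonds change? The N4-C7 bond forms, joining the amino nitrogen of C3 to the aldehyde carbon. The C3-N4 bond breaks, the C5-C7 bond breaks, and C3-C5 rises to a double bond. Where do the reacting atoms stand at the saddle point? N4, C3, C5 and C7 form a ring of four atoms there. What comes out? Two molecules: formamide, where C7 now bears N4, its oxygen and its hydrogen, and an alkene with the new double bond between C3 and C5, each of these carbons bearing one amino group and one hydrogen, the two amino groups drawn trans across it. Measured from the minimum at the reactant end of the path, the two barriers share one level, B3LYP-D3(BJ)/def2-SVP in the gas phase, which also gave geometries and harmonic frequencies; in this class one molecule passes through the saddle point. At absolute zero the vibrations still hold energy, the zero-point energy; its change up to the saddle point corrects the electronic barrier. This step's barrier: 45.4 kcal/mol in electronic energy, 43.8 kcal/mol with zero-point energy; the correction is -1.6 kcal/mol. The class is counted over 387 steps: their median correction is -2.6 kcal/mol, and four in five of them fall between -3.4 kcal/mol and -1.6 kcal/mol; the step told here lies at the upper end of that range. On a further step of the class take 2.6 kcal/mol off the electronic barrier and keep a margin of 1.0 kcal/mol: that held in at least four of five counted steps. Here: 45.4 kcal/mol less 2.6 kcal/mol leaves 42.8 kcal/mol, against 43.8 kcal/mol computed: 1.0 kcal/mol apart, inside the margin.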